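`C[N-:7][N+:8]#[C:5]C(F)(F)F.C[C:1](C)=[CH:3][N+](=O)[O-]`

Student: Can you walk me along this reaction, from the two starting molecules to the ring that it builds?

Tutor: Gladly, and we begin with the ring of five reacting atoms: N7, N8, C5, C3 and C1. Here is the reaction as drawn, with those atoms labelled: `C[N-:7][N+:8]#[C:5]C(F)(F)F.C[C:1](C)=[CH:3][N+](=O)[O-]>>C[N:7]1[N:8]=[C:5](C(F)(F)F)[C@@H:3]([N+](=O)[O-])[C:1]1(C)C`. The step drawn here, read from left to right, is a 1,3-dipolar cycloaddition of a nitrile imine to an alkene.

Read the left side slowly. In `C[N-:7][N+:8]#[C:5]C(F)(F)F`, N7 carries a methyl group and a formal negative charge, N8 carries a formal positive charge, and C5, joined to N8 by a triple bond, carries the trifluoromethyl group. In `C[C:1](C)=[CH:3][N+](=O)[O-]`, C1 bears two methyl groups and is doubly bonded to C3, and C3 bears one hydrogen and the nitro group. N7 and C5 are the two ends of a chain of three atoms, and C1 and C3 are the two ends of a double bond.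

Now the right side. Two bonds form, C5-C3 and N7-C1. In `C[N:7]1[N:8]=[C:5](C(F)(F)F)[C@@H:3]([N+](=O)[O-])[C:1]1(C)C`, C5 still carries the trifluoromethyl group, C3 the nitro group, C1 its two methyl groups and N7 its methyl group, and N7 and N8 carry no formal charge. C5-N8, drawn triple on the left, is drawn double on the right, and C3-C1 drops to a single bond. N7-N8 is drawn single on both sides.

What stays open is where the transition state lies and how high the barrier stands. To follow a bond along the path we need a measure for it. By bond order is meant the Wiberg bond order in the IAO basis. The energies need a convention too: what follows is electronic energy at B3LYP-D3(BJ)/def2-SVP in the gas phase, with each barrier counted from the complex of the two partners, wherever nothing else is named.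

Now keep your eye on the pairs C5 with C3 and N7 with C1: at 25% of the stretch of the path in which the bonds change, the electronic energy at B3LYP-D3(BJ)/def2-SVP in the gas phase is 8.4 kcal/mol above the complex of the two partners, with C5-C3 at 2.38 Å (bond order 0.16), N7-C1 at 2.48 Å (0.15).

Where, then, does the transition state lie? The transition state comes at 32% of the stretch of the path in which the bonds change. How high is that barrier? The calculation gives a barrier that comes to 8.8 kcal/mol above the complex of the two partners, in electronic energy at B3LYP-D3(BJ)/def2-SVP in the gas phase. Beside it stands a barrier that comes to 11.0 kcal/mol above the complex of the two partners, in electronic energy at ωB97M-V/def2-TZVP//B3LYP-D3(BJ)/def2-SVP in the gas phase.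

How far have the forming bonds come at that point? At the transition state the two forming bonds stand, on average, at 22% of their change in bond order; under 40% counts as early and over 60% as late, so it is early; the per cent of the stretch measures something else, the place on the way. The path has a single stage.

Look once again at C5 with C3 and at N7 with C1: at 49% of the stretch of the path in which the bonds change, the electronic energy at B3LYP-D3(BJ)/def2-SVP in the gas phase is 5.1 kcal/mol above the complex of the two partners, with C5-C3 at 2.08 Å (bond order 0.49), N7-C1 at 2.23 Å (0.39). From the point at 49% of that stretch the energy has 65.4 kcal/mol yet to fall to the minimum at the product end of the path. The step as a whole has a -60.3 kcal/mol reaction energy between the minima at the two ends of the path, in electronic energy at B3LYP-D3(BJ)/def2-SVP in the gas phase.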